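The reaction `CC[CH:2]=[N+:3]=[N-:1].C/[CH:9]=[CH:7]\C=O>>CC[C@H:2]1[N:3]=[N:1][C@H:9](C)[C@@H:7]1C=O` joins two molecules. The diazo compound carries an ethyl group on its carbon end C2, and its chain runs on through the central N3 to the terminal N1. The alkene holds a methyl group on C9 and a formyl group on C7, and these two groups stand cis across C7-C9. C2-C7 forms and N1-C9 forms, which closes a five-membered ring of C2, N3, N1, C9 and C7. C2-N3 and C7-C9 each drop to a single bond, and the ring of the product keeps a nitrogen-nitrogen double bond as drawn. The step drawn here, read from left to right, is a 1,3-dipolar cycloaddition of a diazo compound to an alkene. At the transition state the reacting atoms form a ring of five atoms, and the carbonyl group on C7 is s-trans.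

From these structures the forecaster reasoned that C2 was the nucleophilic end of the dipole. C2 would then prefer the alkene carbon remote from the formyl group. The forecaster reasoned that bonding C2 to C7 was the unfavourable electronic match. This mismatch should weaken the stabilising interaction at the transition state and should raise the barrier. For the whole step, the forecaster reasoned that trading two pi bonds for two new sigma bonds would be strongly exothermic. That release should be tempered by the cost of the ring and by the lost conjugation between the alkene and the formyl group.

In what comes next, unless something else is named, barriers are counted from the separated molecules and given in electronic energy, in the gas phase, at ωB97M-V/def2-TZVP//B3LYP-D3(BJ)/def2-SVP. The path to the saddle point has a barrier of 9.6 kcal/mol at ωB97M-V/def2-TZVP//B3LYP-D3(BJ)/def2-SVP in the gas phase, in electronic energy, above the separated molecules. On the height of the climb, the blind forecast of 17.0 kcal/mol for the barrier in electronic energy above the separated molecules at ωB97M-V/def2-TZVP//B3LYP-D3(BJ)/def2-SVP in the gas phase lies 7.4 kcal/mol over the calculated value.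

A barrier also needs a starting point. The count can begin at the complex that the two molecules form, and that zero yields a barrier of 15.5 kcal/mol at ωB97M-V/def2-TZVP//B3LYP-D3(BJ)/def2-SVP in the gas phase, in electronic energy, above the complex of the two partners.

The same structures can be taken to other levels of theory. On the geometries optimised at B3LYP-D3(BJ)/def2-SVP, the saddle point's and those of the minima on both sides, the barrier in electronic energy above the separated molecules in the gas phase comes to 7.3 kcal/mol at B3LYP-D3(BJ)/def2-SVP, 5.4 kcal/mol at B3LYP-D3(BJ)/6-31G(d), 8.4 kcal/mol at M06-2X/6-311+G(d,p), 6.9 kcal/mol at PBE0-D3(BJ)/def2-TZVP and 9.6 kcal/mol at ωB97M-V/def2-TZVP. The geometry's own level serves as the reference for three comparisons. With the same functional and another basis set, set against B3LYP-D3(BJ)/def2-SVP, B3LYP-D3(BJ)/6-31G(d)//B3LYP-D3(BJ)/def2-SVP lowers the barrier, counted from the separated molecules, by 1.9 kcal/mol; both barriers are in electronic energy in the gas phase. Turning to another functional, set against B3LYP-D3(BJ)/def2-SVP, M06-2X/6-311+G(d,p)//B3LYP-D3(BJ)/def2-SVP raises the barrier, counted from the separated molecules, by 1.1 kcal/mol; both barriers are in electronic energy in the gas phase. In the third comparison, set against B3LYP-D3(BJ)/def2-SVP, PBE0-D3(BJ)/def2-TZVP//B3LYP-D3(BJ)/def2-SVP moves the barrier, counted from the separated molecules, by 0.4 kcal/mol: the two values count as about the same; both barriers are in electronic energy in the gas phase.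

Four solvent treatments come last. With the first, the barrier, counted from the separated molecules, moves by 0.3 kcal/mol on the way from the gas phase into a conductor-like polarizable continuum model of acetonitrile, at B3LYP-D3(BJ)/def2-SVP, in electronic energy: the two values count as about the same. With the second, the barrier, counted from the separated molecules, moves by 0.6 kcal/mol on the way from the gas phase into the SMD (solvation model based on density) continuum model of acetonitrile, at B3LYP-D3(BJ)/def2-SVP, in electronic energy: the two values count as about the same. With the third, the barrier, counted from the separated molecules, moves by 0.2 kcal/mol on the way from the gas phase into a conductor-like polarizable continuum model of toluene, at B3LYP-D3(BJ)/def2-SVP, in electronic energy: the two values count as about the same. With the fourth, the barrier, counted from the separated molecules, moves by 0.1 kcal/mol on the way from the gas phase into the SMD (solvation model based on density) continuum model of toluene, at B3LYP-D3(BJ)/def2-SVP, in electronic energy: the two values count as about the same.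

What remains is where the step leads. The path has a reaction energy of -25.0 kcal/mol at B3LYP-D3(BJ)/def2-SVP in the gas phase, in electronic energy, between the minima at the two ends of the path. The same path has a reaction energy of -34.1 kcal/mol at ωB97M-V/def2-TZVP//B3LYP-D3(BJ)/def2-SVP in the gas phase, in electronic energy, between the minima at the two ends of the path. The step has a reaction energy of -40.6 kcal/mol at ωB97M-V/def2-TZVP//B3LYP-D3(BJ)/def2-SVP in the gas phase, in electronic energy, between the separate, relaxed molecules of the two sides. The blind forecast of -33.0 kcal/mol for the reaction energy in electronic energy between the separate, relaxed molecules of the two sides at ωB97M-V/def2-TZVP//B3LYP-D3(BJ)/def2-SVP in the gas phase lies 7.6 kcal/mol over the calculated value.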